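`CC(C)(C)[C:10]1=[CH:9][C@:2]2(C)[N:1]=[N:4][C@H:11]1[N:7]=[N:8]2`

One position changes in this series: the group on C10. Five groups are tried there: tert-butyl, methoxymethyl, isopropyl, ethyl and ethoxy. The tert-butyl member shows the job that all five do: `CC(C)(C)[C:10]1=[CH:9][C@:2]2(C)[N:1]=[N:4][C@H:11]1[N:7]=[N:8]2>>CC(C)(C)[c:10]1[cH:11][n:4][n:1][c:2](C)[cH:9]1.[N:7]#[N:8]`.

The starting material is a cage. Two bridgehead carbons, C2 with a methyl group and C11 with a hydrogen, are tied to each other by three two-atom bridges: the nitrogens N1 and N4, the nitrogens N7 and N8, and the double-bonded carbons C9 and C10. In every member the drawn change is the same. C2-N8 breaks, N7-C11 breaks, and N7 and N8 leave as `N#N`. What stays behind is a six-membered ring, in this member `Cc1cc(C(C)(C)C)cnn1`.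

Now to where the group sits. C10 is bonded to C11, so the group stands one atom away from a carbon whose bond to nitrogen breaks. C9, the other carbon of that bridge, carries a hydrogen and is bonded to C2. The methyl group on C2 and the hydrogen on C11 stay the same in all five members, which leaves the group on C10 as the single thing to compare.

As drawn, the members fall into two kinds. The ethoxy member, `CCOC1=C[C@]2(C)N=N[C@H]1N=N2`, ties its group to C10 through oxygen. The other four tie theirs through carbon. Within those four, the attached carbon of tert-butyl carries three further carbons, that of isopropyl two further carbons and a hydrogen, and that of ethyl one further carbon and two hydrogens. The attached carbon of methoxymethyl carries an oxygen and two hydrogens.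

Anyone choosing a group for a ring like this has three questions. How high is the barrier to losing the nitrogen, and does it move with the group? What does the reaction give back once the product has formed? And at the top of the climb, how far have the two breaking bonds gone, and does one run on ahead of the other?

Energies come next. Barriers are counted from the reactant at its lowest located minimum; unless something else is named they are given in electronic energy, in the gas phase, at ωB97M-V/def2-TZVP//B3LYP-D3(BJ)/def2-SVP.

Take tert-butyl and methoxymethyl side by side: the barrier in electronic energy above the reactant at its lowest located minimum at ωB97M-V/def2-TZVP//B3LYP-D3(BJ)/def2-SVP in the gas phase for the tert-butyl member, 2.3 kcal/mol, and that for the methoxymethyl member, 2.1 kcal/mol, are about the same. Isopropyl and ethyl make the next pair: the barrier in electronic energy above the reactant at its lowest located minimum at ωB97M-V/def2-TZVP//B3LYP-D3(BJ)/def2-SVP in the gas phase for the isopropyl member, 2.4 kcal/mol, and that for the ethyl member, 2.4 kcal/mol, are about the same. The group tied through oxygen has a 3.3 kcal/mol barrier in electronic energy above the reactant at its lowest located minimum at ωB97M-V/def2-TZVP//B3LYP-D3(BJ)/def2-SVP in the gas phase for the ethoxy member. Over the whole set, the calculation finds a range of 1.2 kcal/mol between the lowest and the highest value of the barrier in electronic energy above the reactant at its lowest located minimum at ωB97M-V/def2-TZVP//B3LYP-D3(BJ)/def2-SVP in the gas phase in the series.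

What about the far side of the path, where the product and the nitrogen have separated? Here the calculation has a reaction energy for the tert-butyl member of -59.6 kcal/mol in electronic energy between the separate, relaxed molecules of the two sides at ωB97M-V/def2-TZVP//B3LYP-D3(BJ)/def2-SVP in the gas phase. Next to it stands a reaction energy for the methoxymethyl member of -60.6 kcal/mol in electronic energy between the separate, relaxed molecules of the two sides at ωB97M-V/def2-TZVP//B3LYP-D3(BJ)/def2-SVP in the gas phase. Then comes a reaction energy for the isopropyl member of -60.4 kcal/mol in electronic energy between the separate, relaxed molecules of the two sides at ωB97M-V/def2-TZVP//B3LYP-D3(BJ)/def2-SVP in the gas phase. After it stands a reaction energy for the ethyl member of -60.8 kcal/mol in electronic energy between the separate, relaxed molecules of the two sides at ωB97M-V/def2-TZVP//B3LYP-D3(BJ)/def2-SVP in the gas phase. For the group tied through oxygen, the figure is a reaction energy for the ethoxy member of -63.1 kcal/mol in electronic energy between the separate, relaxed molecules of the two sides at ωB97M-V/def2-TZVP//B3LYP-D3(BJ)/def2-SVP in the gas phase.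

Back to the top of the climb. By bond order is meant the Wiberg bond order in the IAO basis, by charge the IAO charge, at B3LYP-D3(BJ)/def2-SVP. How far along the path does the transition state lie? The transition state is early in all five members.

Which of the two breaking bonds, C2-N8 or N7-C11, has stretched further? The optimised structure has C2-N8 at 1.70 Å and N7-C11 at 1.68 Å at the transition state of the tert-butyl member. C2-N8 and N7-C11 are about equally far along at the transition state of the tert-butyl member. Methoxymethyl comes next: N7-C11 at the transition state of the methoxymethyl member, 1.67 Å, is shorter than C2-N8, 1.71 Å. On progress along the path, C2-N8 and N7-C11 are about equally far along at the transition state of the methoxymethyl member. The two simple alkyl groups that remain can stand in one line: C2-N8 at the transition state of the isopropyl member, 1.70 Å, and N7-C11, 1.68 Å, are about the same, and C2-N8 at the transition state of the ethyl member, 1.70 Å, and N7-C11, 1.67 Å, are about the same. With oxygen on C10, the geometry has C2-N8 at 1.69 Å and N7-C11 at 1.67 Å at the transition state of the ethoxy member. At the transition state of the ethoxy member, C2-N8 and N7-C11 are about equally far along.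

A final look goes to the two carbons that give up nitrogen: what charge do they carry in one group of each kind? The calculation shows C2 with a charge of 0.14 e at the transition state of the tert-butyl member and C11 with a charge of -0.01 e. For the group tied through oxygen, it shows C2 with a charge of 0.15 e at the transition state of the ethoxy member and C11 with a charge of -0.02 e.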